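`[H]/N=[C:8]([C:1](C)=N)/[C:5](O)=[CH:6]/O`

Two bonds carry this step: C1-C6 forms and C8-C1 breaks. In the reactant `[H]/N=[C:8]([C:1](C)=N)/[C:5](O)=[CH:6]/O` the carbon C1, which bears a methyl group and an imine nitrogen, is attached to C8. C8 is itself an imine carbon and is joined to C5, the carbon with a hydroxyl group. C5 is drawn with a double bond to C6, which carries one hydrogen and the second hydroxyl group. In the product `[H]/N=[C:1](/C)[CH:6](O)[C:5](O)=[C:8]=N` the whole group on C1 stands on C6. The C5-C6 bond drops to a single bond, while C5-C8 rises to a double bond, so C8 ends with two double bonds, one to carbon and one to nitrogen. The group thus moves along the chain from C8 across C5 to C6. At the saddle point the reacting atoms C1, C8, C5 and C6 form a ring of four atoms.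

The saddle point and the minima on both sides of it were optimised at B3LYP-D3(BJ)/def2-SVP, and every other level enters as a single point on those geometries. Three questions are open. How high is the barrier at the level of the geometries? What do the other levels give for the same structures? By how much does each of them differ from the first? One convention applies to all the energies: barriers are counted from the minimum at the reactant end of the path; unless something else is named they are given in electronic energy, in the gas phase, at B3LYP-D3(BJ)/def2-SVP.

For the migration of C1, the calculation finds that on the geometries optimised at B3LYP-D3(BJ)/def2-SVP, the saddle point's and those of the minima on both sides, the barrier in electronic energy above the minimum at the reactant end of the path in the gas phase comes to 72.9 kcal/mol at B3LYP-D3(BJ)/def2-SVP, 73.3 kcal/mol at B3LYP/def2-SVP and 78.1 kcal/mol at M06-2X/def2-TZVP.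

The reaction energies belong to the same three levels and are taken in the same order. For the level of the geometries the result is a reaction energy of 18.0 kcal/mol in electronic energy between the minima at the two ends of the path at B3LYP-D3(BJ)/def2-SVP in the gas phase. With the dispersion term left out, the two minima are separated by a reaction energy of 17.9 kcal/mol in electronic energy between the minima at the two ends of the path at B3LYP/def2-SVP//B3LYP-D3(BJ)/def2-SVP in the gas phase. The third level yields a reaction energy of 16.0 kcal/mol in electronic energy between the minima at the two ends of the path at M06-2X/def2-TZVP//B3LYP-D3(BJ)/def2-SVP in the gas phase.

There remain the shifts of the barrier against the level of the geometries. As for the dispersion term, at B3LYP-D3(BJ)/def2-SVP, in electronic energy, the D3(BJ) dispersion term moves the barrier, counted from the minimum at the reactant end of the path, by 0.4 kcal/mol, which counts as about the same. As for the third level, going from B3LYP-D3(BJ)/def2-SVP to M06-2X/def2-TZVP//B3LYP-D3(BJ)/def2-SVP, in electronic energy in the gas phase, raises the barrier, counted from the minimum at the reactant end of the path, by 5.2 kcal/mol.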